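Asked about `N#CC[N:6]=[N+:2]=[N-:1].Fc1cc(F)cc([C:7]#[CH:4])c1>>N#CC[n:6]1[n:2][n:1][c:7](-c2cc(F)cc(F)c2)[cH:4]1`, the forecaster reasoned that no catalyst was present and that the barrier should be that of an uncatalysed step. As drawn, from left to right, this step is a 1,3-dipolar cycloaddition of an azide to an alkyne. Partner A is `N#CC[N:6]=[N+:2]=[N-:1]`, which bears N1, N2 and N6, and partner B is `[CH:4]#[C:7]c1cc(F)cc(F)c1`, which bears C4 and C7.

Before any estimate, what can be read off the drawing? In partner A a methylene group links the cyano group to N6, and N2 stands between N6 and the terminal N1. In partner B the terminal carbon C4 carries a hydrogen, and C7 carries a phenyl ring with two fluorine atoms. Two bonds must form, N6-C4 and N1-C7. The drawing gives neither a height nor a distance, so everything beyond this point has to begin as an estimate.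

What might one estimate for the barrier? The forecaster reasoned that the cyanomethyl group should draw electron density from the azide. It reasoned that the difluorophenyl group should do the same to the alkyne. With both partners pulled in one direction, the forecaster concluded that the frontier orbital gap would change only slightly. The barrier should then sit a little below that of an unactivated pair.

And the distances between the reacting atoms? The forecaster argued that N6-C4 would be the more advanced bond, since it should join the more nucleophilic azide nitrogen to the terminal carbon. The forecaster expected N1-C7 to stay behind at the carbon that carries the aryl ring. Both distances should remain beyond final single-bond lengths, and the partners should be bent only in part. The forecaster concluded that the transition state would be central.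

Each of these items now has to be checked on its own. Where do the two pairs of atoms stand at the saddle point? The optimised structure has an N6-C4 distance of 2.17 Å at the transition state. The forecast of 2.15 Å for N6-C4 turned out 0.02 Å too short, which counts as a hit. The other pair of atoms sits at an N1-C7 distance of 2.25 Å. The forecast of 2.35 Å for N1-C7 turned out 0.10 Å too long, which counts as a hit. Set side by side, N6-C4 at the transition state, 2.17 Å, is shorter than N1-C7, 2.25 Å. What do these distances have to be measured against? The path ends with an N6-C4 distance of 1.36 Å at the product end of the path and an N1-C7 distance of 1.37 Å.

A length at a saddle point leaves one thing open: how much bond stands across the gap. To ask that, two definitions are needed. The charges are IAO charges and the bond orders are of Wiberg's kind, in the IAO basis, at B3LYP-D3(BJ)/def2-SVP. Across the two gaps the calculation finds a bond order of 0.28 for N6-C4 at the transition state and a bond order of 0.27 for N1-C7. What of the bonds already present in the two partners? Here the saddle point has a bond order of 2.17 for N2-N1 and a bond order of 2.50 for C4-C7.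

Does either new bond run ahead of its partner, and is anything hiding along the way? Along the path N6-C4 and N1-C7 change together, and the path runs in one stage. At the transition state, N6-C4 and N1-C7 are about equally far along, with a synchronicity of 0.95 at the transition state. How much of the whole change has happened by then? N6-C4 has made 23% of its change in bond order at the transition state, and N1-C7 has made 20% of its change in bond order. On average the two forming bonds stand at 21% of their change in bond order. The blind forecast that the transition state would be central does not hold: the transition state is early.

All of that is geometry and bonding, and the cost is still unknown. Before any figure can mean anything, its terms have to be fixed. What follows is free energy (low modes after Grimme, 1 atm) at ωB97M-V/def2-TZVP on geometries from B3LYP-D3(BJ)/def2-SVP in the gas phase, with each barrier counted from the complex of the two partners, wherever nothing else is named. One question comes ahead of the height itself: how is the cost shared between the partners, and what do they get back from each other at the saddle point? The 17.3 kcal/mol of electronic energy to distort partner A, the 9.1 kcal/mol of electronic energy to distort partner B and the electronic interaction energy of -12.1 kcal/mol between them add up to the barrier of 14.3 kcal/mol in electronic energy above the separated molecules at B3LYP-D3(BJ)/def2-SVP in the gas phase. Comparing the two partners, the electronic distortion energy of partner B at B3LYP-D3(BJ)/def2-SVP in the gas phase, 9.1 kcal/mol, is smaller than that of partner A, 17.3 kcal/mol.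

What lies at the bottom of the path on the product side? The calculation reaches a reaction energy that comes to -63.3 kcal/mol in free energy (low modes after Grimme, 1 atm) between the minima at the two ends of the path at ωB97M-V/def2-TZVP//B3LYP-D3(BJ)/def2-SVP in the gas phase. One item is left to check, the height of the climb from the complex. For the step as drawn, the path passes over a 26.0 kcal/mol barrier in free energy (low modes after Grimme, 1 atm) above the complex of the two partners at ωB97M-V/def2-TZVP//B3LYP-D3(BJ)/def2-SVP in the gas phase. The blind forecast of 28.0 kcal/mol for the barrier in free energy (low modes after Grimme, 1 atm) above the complex of the two partners at ωB97M-V/def2-TZVP//B3LYP-D3(BJ)/def2-SVP in the gas phase turned out 2.0 kcal/mol too high, which counts as a hit.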